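Notes to self on this step: `CO[C:9](C)=[C:7]=O.Fc1cc(F)cc([CH:6]=[O:4])c1>>CO[C@:9]1(C)[C:7](=O)[O:4][C@H:6]1c1cc(F)cc(F)c1`.

Start with the groups on the reacting atoms. C9 carries a methoxy group and a methyl group and is doubly bonded to C7. C7 has just one other neighbour, the ketene oxygen. In the other molecule, C6 is an aldehyde carbon: it bears its hydrogen, the double-bonded O4, and an aryl ring with two fluorine atoms, both meta to C6.

The step drawn here, read from left to right, is a [2+2] cycloaddition of a ketene with a carbonyl compound to a beta-lactone.

Reading the two sides against each other: C9-C6 forms, C7-O4 forms, C9-C7 drops to a single bond and C6-O4 drops to a single bond. The product as drawn has a four-membered ring with one oxygen in it. One ring carbon holds the methoxy and methyl groups, and its neighbour in the ring holds the aryl ring.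

The saddle point and the minima on both sides were optimised at B3LYP-D3(BJ)/def2-SVP, and each of the other levels here is a single point on those geometries. Two things are open. How high is the barrier for this step, and what is its reaction energy? And how far do those numbers differ from level to level?

What follows is electronic energy at B3LYP-D3(BJ)/def2-SVP in the gas phase wherever nothing else is named, with each barrier counted from the separated molecules. For this step the calculation gives a barrier in electronic energy above the separated molecules at B3LYP-D3(BJ)/def2-SVP in the gas phase that comes to 8.7 kcal/mol. The two sides are separated by a -39.8 kcal/mol reaction energy in electronic energy between the separate, relaxed molecules of the two sides at B3LYP-D3(BJ)/def2-SVP in the gas phase.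

Now one functional with the other basis set. What happens to the barrier when only the basis set changes? On those geometries the answer is a barrier in electronic energy above the separated molecules at B3LYP-D3(BJ)/def2-TZVP//B3LYP-D3(BJ)/def2-SVP in the gas phase that comes to 11.7 kcal/mol. The two sides now stand apart by a -33.8 kcal/mol reaction energy in electronic energy between the separate, relaxed molecules of the two sides at B3LYP-D3(BJ)/def2-TZVP//B3LYP-D3(BJ)/def2-SVP in the gas phase. Going from B3LYP-D3(BJ)/def2-SVP to B3LYP-D3(BJ)/def2-TZVP//B3LYP-D3(BJ)/def2-SVP, in electronic energy in the gas phase, raises the barrier, counted from the separated molecules, by 3.0 kcal/mol.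

Next, keep that basis set and change the functional. Two levels remain, so take them one at a time. What does the barrier come to with the first of them? On the same geometries the answer is a barrier in electronic energy above the separated molecules at ωB97M-V/def2-TZVP//B3LYP-D3(BJ)/def2-SVP in the gas phase that comes to 15.0 kcal/mol. For the two sides, the same level has a -42.5 kcal/mol reaction energy in electronic energy between the separate, relaxed molecules of the two sides at ωB97M-V/def2-TZVP//B3LYP-D3(BJ)/def2-SVP in the gas phase. Going from B3LYP-D3(BJ)/def2-SVP to ωB97M-V/def2-TZVP//B3LYP-D3(BJ)/def2-SVP, in electronic energy in the gas phase, raises the barrier, counted from the separated molecules, by 6.3 kcal/mol.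

And the remaining level? On those same geometries the climb comes out as a barrier in electronic energy above the separated molecules at ωB97X-D/def2-TZVP//B3LYP-D3(BJ)/def2-SVP in the gas phase that comes to 16.6 kcal/mol. Between the two sides stands a -40.9 kcal/mol reaction energy in electronic energy between the separate, relaxed molecules of the two sides at ωB97X-D/def2-TZVP//B3LYP-D3(BJ)/def2-SVP in the gas phase. Going from B3LYP-D3(BJ)/def2-SVP to ωB97X-D/def2-TZVP//B3LYP-D3(BJ)/def2-SVP, in electronic energy in the gas phase, raises the barrier, counted from the separated molecules, by 7.9 kcal/mol.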